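The forecaster could see the structures, the bonds that change, the level and the medium. It could see no number from the calculation. I begin where it began, with the drawing: `O=[C:8]1[CH:7]=[C:1](c2ccccc2)[C@H:2]1c1ccncc1>>O=[C:8]=[CH:7]/[C:1](c1ccccc1)=[CH:2]\c1ccncc1`. The step drawn here, read from left to right, is an electrocyclic ring opening of a cyclobutenone to a vinylketene.

I read the left side first. The reactant holds a four-membered ring. Its ring atoms are C8, C7, C1 and C2. C8 bears the carbonyl oxygen. C7 bears one hydrogen and is double-bonded to C1. C1 bears the phenyl ring. C2 bears one hydrogen and the pyridyl ring, and it is joined to C8.

Now the right side. The ring is gone, and a chain runs from the oxygen through C8, C7, C1 and C2. One bond breaks: C8-C2. C8-C7 rises to a double bond, and C1-C2 rises to a double bond. C7-C1 drops to a single bond. That fixes what has to change.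

What barrier, what length and what kind of transition state would one expect from this alone? The forecaster reasoned that the phenyl ring on C1 would stabilise the developing diene-like system. It reasoned that the pyridyl ring on C2 would come into conjugation with the new double bond. It expected this to bring the barrier below that of a bare cyclobutenone. It also expected a real cost, since a carbon-carbon sigma bond should be largely broken before the new pi bonds are well formed. The forecaster pictured C8-C2 at the transition state well beyond a normal single bond. It expected the two carbons to stay short of full separation. The forecaster reasoned that the breaking bond would sit roughly midway between bonded and nonbonded. It expected the ketene and the new double bond to be only partly developed at that point. The forecaster concluded that the transition state would be central.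

I take the calculation one question at a time, and I start with the breaking bond. The optimised structures give a C8-C2 distance of 1.59 Å at the reactant end of the path and a C8-C2 distance of 2.16 Å at the transition state. The forecast of 2.15 Å for C8-C2 came out 0.01 Å too short, which counts as a hit.

Next, the bonding at the saddle point. Charges are IAO charges and bond orders are Wiberg bond orders in the IAO basis, at B3LYP-D3(BJ)/def2-SVP. The breaking bond keeps a bond order of 0.36 for C8-C2 at the transition state. Beside it I read a bond order of 1.33 for C8-C7, a bond order of 1.23 for C1-C2 and a bond order of 1.37 for C7-C1. C8-C2 has made 62% of its change in bond order. The blind forecast that the transition state would be central does not hold: the transition state is late. The path has a single stage.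

I check the two ends of the breaking bond. The reactant carries 0.38 e on C8 at the reactant end of the path and -0.17 e on C2. The saddle point carries 0.42 e on C8 at the transition state and -0.24 e on C2.

Now I turn to the energies. What follows is enthalpy at M06-2X/def2-TZVP on geometries from B3LYP-D3(BJ)/def2-SVP in the gas phase wherever nothing else is named, with each barrier counted from the minimum at the reactant end of the path. Between the two ends, the calculation places a reaction energy in enthalpy between the minima at the two ends of the path at M06-2X/def2-TZVP//B3LYP-D3(BJ)/def2-SVP in the gas phase that comes to -0.9 kcal/mol.

What does a surrounding medium do to the climb? Going from the gas phase to a conductor-like polarizable continuum model of toluene at B3LYP-D3(BJ)/def2-SVP, in electronic energy, moves the barrier, counted from the minimum at the reactant end of the path, by 0.6 kcal/mol, which counts as about the same. Going from the gas phase to a conductor-like polarizable continuum model of acetonitrile at B3LYP-D3(BJ)/def2-SVP, in electronic energy, raises the barrier, counted from the minimum at the reactant end of the path, by 1.1 kcal/mol.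

One question remains: the height across the levels. The barrier in enthalpy above the minimum at the reactant end of the path in the gas phase, always with the saddle point and the minima on both sides as optimised at B3LYP-D3(BJ)/def2-SVP, comes to 22.1 kcal/mol at B3LYP-D3(BJ)/def2-SVP, 22.6 kcal/mol at B3LYP/6-31G(d), 25.1 kcal/mol at M06-2X/6-311+G(d,p), 25.9 kcal/mol at ωB97M-V/def2-TZVP and 24.8 kcal/mol at M06-2X/def2-TZVP. The blind forecast of 27.0 kcal/mol for the barrier in enthalpy above the minimum at the reactant end of the path at M06-2X/def2-TZVP//B3LYP-D3(BJ)/def2-SVP in the gas phase came out 2.2 kcal/mol too high.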